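The reactant end of the path holds two separate molecules: the pyrone `O=c1ccc(-c2ccccc2)co1` and the alkyne `C#CC(C)=O`. Drawn with labels, the whole step is `O=c1o[cH:6][c:5](-c2ccccc2)[cH:1][cH:3]1.CC(=O)[C:7]#[CH:4]>>CC(=O)[C:7]1=[CH:4][C@H:6]2OC(=O)[C@@H:3]1[CH:1]=[C:5]2c1ccccc1`. As drawn, from left to right, this step is a Diels-Alder reaction of a 2-pyrone with an alkyne.

Start with the ring. The pyrone is a six-membered ring of five carbons and one oxygen. The ring oxygen links the carbonyl carbon to C6. C6 is bonded to C5, which bears the phenyl group; C5 goes on to C1, C1 to C3, and C3 closes the ring at the carbonyl carbon. C6, C1 and C3 each carry a hydrogen, and C5 carries none.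

The alkyne has two ends that differ: C7 bears the acetyl group, and the terminal C4 bears a hydrogen. Each end meets a different ring atom in the drawn product: C4 is bonded to C6, the ring carbon next to the oxygen, and C7 to C3, the ring carbon next to the carbonyl carbon. So two bonds form, C3-C7 and C6-C4, and none is drawn as breaking.

The product holds a new ring of six carbons, bridged by the ester group of the pyrone. C6 carries the oxygen end of that bridge, and C3 its carbonyl end. C7-C4, a triple bond in the alkyne, is drawn double in the product, and so is C1-C5, while C3-C1 and C5-C6 are drawn single there.

Barriers are counted from the complex of the two partners; unless something else is named they are given in electronic energy, in the gas phase, at B3LYP-D3(BJ)/def2-SVP. Bond orders are Wiberg bond orders in the IAO basis. On the climb, look at the two pairs of atoms, C6 with C4 and C3 with C7. 24% into the stretch of the path in which the bonds change, the electronic energy at B3LYP-D3(BJ)/def2-SVP in the gas phase stands at 18.8 kcal/mol above the complex of the two partners; C3-C7 is 2.64 Å long (bond order 0.12), C6-C4 is 2.13 Å long (0.30).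

Where does the transition state lie? The transition state comes at 32% of the stretch of the path in which the bonds change.

How high does it stand? The calculation gives a 20.1 kcal/mol barrier in electronic energy above the complex of the two partners at B3LYP-D3(BJ)/def2-SVP in the gas phase, beside a 24.1 kcal/mol barrier in electronic energy above the complex of the two partners at ωB97M-V/def2-TZVP//B3LYP-D3(BJ)/def2-SVP in the gas phase.

How far have the two new bonds come at that saddle point? The two forming bonds have made 32% of their change in bond order at the transition state, on average: by that measure (under 40% early, over 60% late) it is early; where it lies on the way, in per cent of the stretch, is another measure.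

Do C3-C7 and C6-C4 change together or one after the other? Along the path C3-C7 lags behind C6-C4. C6-C4 reaches half of its change at 34% of the stretch of the path in which the bonds change, and C3-C7 reaches half of its change at 62% of that stretch.

Now look at C3 and C7 once more, beside C6 and C4. 98% into the stretch of the path in which the bonds change, the electronic energy at B3LYP-D3(BJ)/def2-SVP in the gas phase stands at 21.2 kcal/mol below the complex of the two partners; C3-C7 is 1.62 Å long (bond order 0.89), C6-C4 is 1.54 Å long (0.97). At 98% of that stretch the path is not yet at its end: the energy there lies 13.6 kcal/mol above the minimum at the product end of the path. The step carries a -34.8 kcal/mol reaction energy in electronic energy between the minima at the two ends of the path at B3LYP-D3(BJ)/def2-SVP in the gas phase.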